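`CC(C)/[CH:3]=[S+:6]/[O-:4].CS(=O)(=O)[C:1](C)=[CH2:9]`

Start with the ring of five atoms in which the bonds change, and go round it with me: C3, S6, O4, C1, C9, and back to C3. Here is the reaction as drawn: `CC(C)/[CH:3]=[S+:6]/[O-:4].CS(=O)(=O)[C:1](C)=[CH2:9]>>CC(C)[C@@H:3]1[S:6][O:4][C@:1](C)(S(C)(=O)=O)[CH2:9]1`. As drawn, from left to right, this step is a 1,3-dipolar cycloaddition of a sulfine (a thiocarbonyl oxide) to an alkene.

What do you have on the left? In the sulfine, C3 carries an isopropyl group and one hydrogen, and it is doubly bonded to S6. S6 bears a formal plus charge, and O4, bonded to S6, bears a formal minus charge. And the other molecule? In the alkene, C1 carries a methyl group and a methylsulfonyl group, and it is doubly bonded to C9, a methylene end.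

Now read the right-hand side. Which atoms have new neighbours? C3 is bonded to C9, and O4 is bonded to C1, so two new bonds form and a ring closes. C3-S6 drops to a single bond, and so does C9-C1. Count the ring of the drawn product for yourself: one sulfur, one oxygen, three carbons. C1 keeps its methyl and methylsulfonyl groups, and C3 keeps its isopropyl group.

The drawings give you the two ends of the path. For the walk between them you need two conventions. For the energies, what follows is electronic energy at B3LYP-D3(BJ)/def2-SVP in the gas phase wherever nothing else is named, with each barrier counted from the complex of the two partners. For the bonds, the charges are IAO charges and the bond orders are of Wiberg's kind, in the IAO basis.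

Walk it now from the reactant end, with your eye on C3-C9 and O4-C1. Where does the transition state lie? The transition state comes at 43% of the stretch of the path in which the bonds change, and judged by how far the bond changes have come, the transition state is early. Now put your finger on C3 and C9, then on O4 and C1, at that saddle point: 43% into the stretch of the path in which the bonds change, the electronic energy at B3LYP-D3(BJ)/def2-SVP in the gas phase stands at 12.7 kcal/mol above the complex of the two partners; C3-C9 is 2.13 Å long (bond order 0.43), O4-C1 is 2.25 Å long (0.26).

How high is it, then? The climb comes out as a 12.7 kcal/mol barrier in electronic energy above the complex of the two partners at B3LYP-D3(BJ)/def2-SVP in the gas phase. Beside it stands a 20.5 kcal/mol barrier in electronic energy above the complex of the two partners at ωB97M-V/def2-TZVP//B3LYP-D3(BJ)/def2-SVP in the gas phase.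

Do C3-C9 and O4-C1 change together, or one after the other? Along the path C3-C9 changes before O4-C1. How far has each got at the transition state? At the transition state, O4-C1 is less advanced than C3-C9. And where along the stretch does each bond reach its midpoint? C3-C9 is half changed at 48% of the stretch of the path in which the bonds change, and O4-C1 is half changed at 63% of that stretch. How many stages does that make? The path has a single stage.

Take C3-C9 and O4-C1 on to the next point: 97% into the stretch of the path in which the bonds change, the electronic energy at B3LYP-D3(BJ)/def2-SVP in the gas phase stands at 26.4 kcal/mol below the complex of the two partners; C3-C9 is 1.58 Å long (bond order 0.98), O4-C1 is 1.58 Å long (0.87). The point at 97% of that stretch is not the path's end: its energy stands 11.7 kcal/mol above the minimum at the product end of the path. The calculation gives a reaction energy in electronic energy between the minima at the two ends of the path at B3LYP-D3(BJ)/def2-SVP in the gas phase that comes to -38.1 kcal/mol. A basis as small as def2-SVP describes oxidised sulfur poorly. On the same geometries the more reliable ωB97M-V/def2-TZVP gives this step a reaction energy of -29.8 kcal/mol.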